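`C1CC1[C:5]#[N+:4][O-:8].CC/[CH:6]=[CH:1]/C=O`

Let us start with the ring of five atoms in which the bonds change at the saddle point: C5, N4 and O8 from one molecule, C6 and C1 from its partner. We write the whole step on the board as `C1CC1[C:5]#[N+:4][O-:8].CC/[CH:6]=[CH:1]/C=O>>CC[C@H:6]1[O:8][N:4]=[C:5](C2CC2)[C@@H:1]1C=O`.

The three-atom piece comes from `C1CC1[C:5]#[N+:4][O-:8]`, where C5 carries the cyclopropyl group, N4 bears the formal positive charge and O8 the negative one. The two-atom piece comes from `CC/[CH:6]=[CH:1]/C=O`, where C1 carries the aldehyde group and C6 the ethyl group. Two bonds form: C5-C1 is a new bond between the two carbon ends, and O8-C6 closes between the oxygen and the ethyl-bearing carbon. Within the partners, C5-N4 is drawn triple on the left and double on the right, and C1-C6 drops to a single bond. What we get is `CC[C@H]1ON=C(C2CC2)[C@@H]1C=O`, with the aldehyde group and the ethyl group on neighbouring ring carbons. The enal enters the transition state s-trans.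

The saddle point and the minima on both sides were optimised at B3LYP-D3(BJ)/def2-SVP; every other level we consult is a single point on those geometries. Now the questions. How high is the barrier at the geometry's own level? What do the remaining levels give for it? How many kilocalories separate one name from another?

We fix our convention before any energy goes on the board: barriers are counted from the separated molecules; unless something else is named they are given in electronic energy, in the gas phase, at B3LYP-D3(BJ)/def2-SVP.

For the whole row of levels, the barrier in electronic energy above the separated molecules in the gas phase, always with the saddle point and the minima on both sides as optimised at B3LYP-D3(BJ)/def2-SVP, comes to 5.3 kcal/mol at B3LYP-D3(BJ)/def2-SVP, 12.8 kcal/mol at B3LYP/def2-SVP, 10.2 kcal/mol at M06-2X/6-311+G(d,p), 5.5 kcal/mol at PBE0-D3(BJ)/def2-SVP and 7.8 kcal/mol at PBE0-D3(BJ)/def2-TZVP.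

Next, the reaction energies. At the geometry's own level the calculation gives a -38.9 kcal/mol reaction energy in electronic energy between the separate, relaxed molecules of the two sides at B3LYP-D3(BJ)/def2-SVP in the gas phase. The same functional name taken bare of its added term yields a -31.9 kcal/mol reaction energy in electronic energy between the separate, relaxed molecules of the two sides at B3LYP/def2-SVP//B3LYP-D3(BJ)/def2-SVP in the gas phase. Then we have a -44.1 kcal/mol reaction energy in electronic energy between the separate, relaxed molecules of the two sides at M06-2X/6-311+G(d,p)//B3LYP-D3(BJ)/def2-SVP in the gas phase. The last pair of levels brings a -45.3 kcal/mol reaction energy in electronic energy between the separate, relaxed molecules of the two sides at PBE0-D3(BJ)/def2-SVP//B3LYP-D3(BJ)/def2-SVP in the gas phase and a -41.9 kcal/mol reaction energy in electronic energy between the separate, relaxed molecules of the two sides at PBE0-D3(BJ)/def2-TZVP//B3LYP-D3(BJ)/def2-SVP in the gas phase.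

Now the shifts in the barrier, in the same order of levels. Set against B3LYP-D3(BJ)/def2-SVP, B3LYP/def2-SVP//B3LYP-D3(BJ)/def2-SVP raises the barrier, counted from the separated molecules, by 7.5 kcal/mol, both in electronic energy in the gas phase. Set against B3LYP-D3(BJ)/def2-SVP, M06-2X/6-311+G(d,p)//B3LYP-D3(BJ)/def2-SVP raises the barrier, counted from the separated molecules, by 4.9 kcal/mol, both in electronic energy in the gas phase. Set against B3LYP-D3(BJ)/def2-SVP, PBE0-D3(BJ)/def2-SVP//B3LYP-D3(BJ)/def2-SVP moves the barrier, counted from the separated molecules, by 0.2 kcal/mol, which counts as about the same, both in electronic energy in the gas phase. Set against B3LYP-D3(BJ)/def2-SVP, PBE0-D3(BJ)/def2-TZVP//B3LYP-D3(BJ)/def2-SVP raises the barrier, counted from the separated molecules, by 2.6 kcal/mol, both in electronic energy in the gas phase.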